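In `C[C@@:3]12[CH:1]=[CH:7][C@@H:5]([CH2:9][CH2:2]1)[C:8](C#N)=[C:4]2C>>C[c:3]1[cH:1][cH:7][cH:5][c:8](C#N)[c:4]1C.[CH2:9]=[CH2:2]`, C3 carries a methyl group and C5 a hydrogen atom, while their neighbours C4 and C8 carry a methyl group and a cyano group. The step drawn here, read from left to right, is a retro-Diels-Alder loss of an alkene from a bicyclooctadiene to an arene. In the bicyclooctadiene `C[C:4]1=[C:8](C#N)[C@H:5]2[CH:7]=[CH:1][C@:3]1(C)[CH2:2][CH2:9]2`, three two-carbon bridges link the bridgeheads C3 and C5. One bridge is the C1-C7 double bond, with a hydrogen atom on each carbon. Another is the C8-C4 double bond, and the third consists of the two methylene groups C2 and C9. The product side holds two molecules. The arene `C[c:3]1[cH:1][cH:7][cH:5][c:8](C#N)[c:4]1C` is a six-membered ring of C3, C1, C7, C5, C8 and C4, with the cyano group on C8 and methyl groups on C4 and C3. The other product, `[CH2:9]=[CH2:2]`, is ethene, made up of C9 and C2. Two bonds break: C3-C2 and C5-C9, each running from a bridgehead to a methylene carbon. No pair of atoms is bonded on the product side that was unbonded in the reactant. C9-C2 rises to a double bond. C3-C1, C3-C4, C7-C5 and C5-C8 gain double-bond character, and C1-C7 and C8-C4, drawn double in the reactant, become bonds of the arene ring. All energies are electronic energies in the gas phase; each reaction energy is taken between the separate, relaxed molecules of the two sides; one set of geometries, optimised at B3LYP-D3(BJ)/def2-SVP, serves both levels. This step's reaction energy reads 0.9 kcal/mol at B3LYP-D3(BJ)/def2-SVP and -5.2 kcal/mol at B3LYP-D3(BJ)/def2-TZVP; that is a shift of -6.1 kcal/mol; the reaction energy's sign turns between the two levels. For this class (174 counted steps), the median shift is -6.1 kcal/mol and eight of ten fall between -6.5 kcal/mol and -5.8 kcal/mol; this step, one of those counted, lies inside that span. As to a further step of the class, the class's rule gives that step's reaction energy at B3LYP-D3(BJ)/def2-TZVP as the one at B3LYP-D3(BJ)/def2-SVP less 6.1 kcal/mol, allowing 0.4 kcal/mol (how far that span reaches from its median); it is the shift's spread that the margin measures: how near either level comes to the true value is another matter. Worked on this step, 0.9 kcal/mol less 6.1 kcal/mol makes -5.2 kcal/mol: the value at B3LYP-D3(BJ)/def2-TZVP, to the tenth; taken over unchanged, the value at B3LYP-D3(BJ)/def2-SVP would lie 6.1 kcal/mol from the one at B3LYP-D3(BJ)/def2-TZVP. With the geometries unchanged, a better level, ωB97M-V/def2-TZVP, gives this step a reaction energy of +4.5 kcal/mol. In electronic energy the step is therefore uphill, not downhill.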